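Let us start with what is drawn on the board. The reactant is `C[NH:2][N:3](N)[N:1]=[C:6]=O`. N3 sits in the middle and carries three nitrogen neighbours: N2, which bears a methyl group and one hydrogen; a free amino group; and N1, the nitrogen end of the isocyanate group. C6 is the isocyanate carbon, doubly bonded to N1 on one side and to oxygen on the other. The product is `C[NH:2][C:6](=O)/[N:1]=[N:3]/N`.

Comparing the two drawings, we read off the changes. N2-C6 forms. N3-N2 breaks. N1-C6 drops to a single bond, and N3-N1 rises to a double bond. The methylamino group thus leaves N3 and ends up on the carbonyl carbon, while the amino group stays on N3 throughout. The four labelled atoms N2, N3, N1 and C6 are joined in a chain in the reactant, so at the saddle point, where N2 reaches over to C6, the reacting atoms form a ring of four atoms.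

The saddle point and the minima on both sides of it were optimised at B3LYP-D3(BJ)/def2-SVP, and every other level is a single point on those geometries. What do we want to know? How high is the climb to this four-membered arrangement? How does that figure move when the level changes? What does the dispersion term contribute?

We need a convention before any energy goes on the board: unless something else is named, an energy here is an electronic energy at B3LYP-D3(BJ)/def2-SVP in the gas phase, and a barrier is counted from the minimum at the reactant end of the path.

For the climb itself, the calculation gives the following: with the saddle point and the minima on both sides kept as optimised at B3LYP-D3(BJ)/def2-SVP, the barrier in electronic energy above the minimum at the reactant end of the path in the gas phase comes to 17.6 kcal/mol at B3LYP/def2-SVP, 17.6 kcal/mol at M06-2X/def2-TZVP and 16.9 kcal/mol at B3LYP-D3(BJ)/def2-SVP.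

Then the energy released along the path, where the calculation gives a reaction energy of -41.9 kcal/mol in electronic energy between the minima at the two ends of the path at B3LYP/def2-SVP//B3LYP-D3(BJ)/def2-SVP in the gas phase. With the other functional we have a reaction energy of -40.3 kcal/mol in electronic energy between the minima at the two ends of the path at M06-2X/def2-TZVP//B3LYP-D3(BJ)/def2-SVP in the gas phase. The geometry's own level yields a reaction energy of -41.8 kcal/mol in electronic energy between the minima at the two ends of the path at B3LYP-D3(BJ)/def2-SVP in the gas phase.

Now the shifts against the geometry's own level. On the dispersion term, at B3LYP-D3(BJ)/def2-SVP, in electronic energy, the D3(BJ) dispersion term moves the barrier, counted from the minimum at the reactant end of the path, by 0.7 kcal/mol, which counts as about the same. On the change of functional and basis set, going from B3LYP-D3(BJ)/def2-SVP to M06-2X/def2-TZVP//B3LYP-D3(BJ)/def2-SVP, in electronic energy in the gas phase, moves the barrier, counted from the minimum at the reactant end of the path, by 0.7 kcal/mol, which counts as about the same.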